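The forecaster pictured a formyl group sliding from carbon to nitrogen across the hydrazone of `C/[C:6](=[N:9]\N)[CH:3](C)[CH:2]=O`. What can be read off the drawn structures? C2 is the formyl carbon and is attached to C3. In `C/[CH:3]=[C:6](/C)[N:9](N)[CH:2]=O` it is attached to N9. C3-C2 breaks and C2-N9 forms. C6-N9 drops to a single bond, and C3-C6 rises to a double bond.

How did the reasoning run from there? The forecaster thought that the lone pair on N9 would donate into the carbonyl group as the new bond grows. It reasoned that the shift would look like an attack of nitrogen on the carbonyl carbon with the carbon-carbon bond giving way in the same event. The forecaster judged the cleavage of a carbon-carbon single bond in a neutral molecule to be costly, so the barrier was expected to be high. The two methyl groups were expected to do almost nothing to that barrier. The forecaster expected the product to profit from amide-like conjugation and a trisubstituted alkene, so the step should release some energy. From that the forecaster inferred a transition state balanced between making and breaking, central on the path. The forming bond was expected to be the shorter of the two, since the forecaster argued that nitrogen is the smaller and more electronegative partner.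

What has to be known before anything else? The geometry of the saddle point, where the reacting atoms C2, C3, C6 and N9 form a ring of four atoms. The optimised structure has a C2-N9 distance of 1.54 Å at the transition state. On this length, the forecast of 1.85 Å for C2-N9 is 0.31 Å longer than the calculated value. And the bond that gives way? It starts from a C3-C2 distance of 1.52 Å at the reactant end of the path, and the saddle point shows a C3-C2 distance of 1.94 Å at the transition state. The forecast of 2.05 Å for C3-C2 is 0.11 Å longer than the calculated value and counts as a hit.

How far along is each bond? A convention is needed for that: the bond orders are of Wiberg's kind, in the IAO basis and the charges are IAO charges, at B3LYP-D3(BJ)/def2-SVP. By this count, C2-N9 stands at 65% of its change in bond order at the transition state, and C3-C2 stands at 47% of its change in bond order. For the pair, the two forming and breaking bonds have made 56% of their change in bond order on average. As to where the saddle point lies on the path, the blind forecast that the transition state would be central holds: the saddle point is central.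

Which motion carries the molecule over the top? The saddle point has a single imaginary frequency of 414i cm-1, and C3-C2 makes up 91% of the stretching of the two forming and breaking bonds in the imaginary mode.

How high is the top? The convention for the energies comes in here: what follows is electronic energy at ωB97M-V/def2-TZVP on geometries from B3LYP-D3(BJ)/def2-SVP in the gas phase wherever nothing else is named, with each barrier counted from the minimum at the reactant end of the path. The calculation finds a barrier of 43.2 kcal/mol in electronic energy above the minimum at the reactant end of the path at ωB97M-V/def2-TZVP//B3LYP-D3(BJ)/def2-SVP in the gas phase. Set against that height, the blind forecast of 41.0 kcal/mol for the barrier in electronic energy above the minimum at the reactant end of the path at ωB97M-V/def2-TZVP//B3LYP-D3(BJ)/def2-SVP in the gas phase lies 2.2 kcal/mol under the calculated value.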